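Exam question: for the step `C[C:9]([O:3][CH2:7][C:4](OC(F)(F)F)=[CH2:6])=[S:5]>>C[C:9](=[O:3])[S:5][CH2:6][C:4](OC(F)(F)F)=[CH2:7]`, what is the barrier at each of two levels of theory, where does this step stand among its class, and what allowance does that leave for a next step of the class? The bond S5-C6 has to be made and the bond O3-C7 has to be broken. As drawn, from left to right, this step is a concerted [3,3] rearrangement of an O-allylic thiono compound to the S-allylic thiolo compound. In the reactant, C9 carries a methyl group, a double bond to S5 and a single bond to O3. O3 is joined to the methylene carbon C7, and C7 is joined to C4. C4 bears a trifluoromethoxy group and a double bond to the terminal methylene carbon C6. At the saddle point the six reacting atoms O3, C7, C4, C6, S5 and C9 form a ring in the chair shape. The product has S5-C6 as its new bond, with C6 now bearing sulfur and C7 now the terminal methylene carbon. C9-O3 rises to a double bond and S5-C9 drops to a single bond. C7-C4 rises to a double bond and C4-C6 drops to a single bond. The geometries come from B3LYP-D3(BJ)/def2-SVP; the barriers, electronic energies in the gas phase, count from the reactant at its lowest located minimum. The barrier of this step: 38.6 kcal/mol at M06-2X/def2-TZVP; 37.2 kcal/mol at ωB97M-V/def2-TZVP; the move, -1.4 kcal/mol. In its class, 201 steps computed alike, the same change comes to -1.1 kcal/mol in the median and to between -1.5 kcal/mol and -0.6 kcal/mol in eight of ten: this step lies inside that span. The barrier at ωB97M-V/def2-TZVP of a next step computed alike is estimated by its barrier at M06-2X/def2-TZVP with the class's median added, give or take 0.5 kcal/mol: the sum lay that near in eight of ten or more of the steps counted. Left as it stands, this step's 38.6 kcal/mol at M06-2X/def2-TZVP lies 1.4 kcal/mol from its barrier at ωB97M-V/def2-TZVP; with the median added the sum reads 37.5 kcal/mol and misses by 0.3 kcal/mol: within the allowance. This step does not belong to the 201 steps counted.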